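I start where the forecaster started, with the two drawn molecules. Partner A is `[CH2:2]=[CH:3][C:7](=[CH2:6])Br`, which bears C2, C3, C6 and C7, and partner B is `CC(=O)/[CH:8]=[CH:5]/Cl`, which bears C5 and C8. Here is the step with its labels: `Br[C:7]([CH:3]=[CH2:2])=[CH2:6].CC(=O)/[CH:8]=[CH:5]/Cl>>CC(=O)[C@H:8]1[CH2:2][CH:3]=[C:7](Br)[CH2:6][C@@H:5]1Cl`. Two bonds form, C2-C8 and C6-C5. A ring of six carbon atoms stands in the product. C2-C3 drops to a single bond, C7-C6 drops to a single bond, and C8-C5 drops to a single bond. C3-C7 rises to a double bond. Bromine sits on C7, chlorine on C5, and the acetyl group on C8.

Now the reasoning from the structures alone. The forecaster reasoned that the acetyl group pulls electron density out of the double bond of partner B. It thought that C5 should be the electrophilic end and that C8 should be less so. The forecaster argued that bromine on C7 feeds some density into the neighbouring C6. It reasoned that the inductive pull of bromine would blunt this. The forecaster concluded that C6 and C5 should be the matched pair. It expected C6-C5 to be the shorter of the two contacts at the saddle point and C2-C8 the longer one. The chlorine on C5 was expected to temper that difference but to leave its direction alone.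

On the barrier, the forecaster judged that both halogens would help only weakly. It reasoned that bringing two molecules into one would cost entropy in the free energy. It expected the two halogens to push the barrier above that of an unsubstituted pair. The forecaster assumed that the addition would release heat, so it expected both new bonds to be still long at the saddle point.

I go to the geometry. The path is the endo one, with partner B s-cis, and the reacting atoms close a ring of six atoms at the saddle point. I take the bond next to the acetyl group. The optimised structure has C2-C8 measuring 2.44 Å at the transition state. The forecast of 2.42 Å for C2-C8 came out 0.02 Å too short, which counts as a hit. Then the bond at the chlorine-bearing carbon. Here the saddle point shows C6-C5 measuring 2.12 Å. On this second distance, the forecast of 2.20 Å for C6-C5 came out 0.08 Å too long, which counts as a hit.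

How far have the bonds come? One convention is needed: the bond orders are of Wiberg's kind, in the IAO basis and the charges are IAO charges, at B3LYP-D3(BJ)/def2-SVP. In the calculation C2-C8 has made 26% of its change in bond order at the transition state, and C6-C5 has made 43% of its change in bond order. I also note that on average the two forming bonds stand at 35% of their change in bond order. As for the place of the saddle point on the path, the blind forecast that the transition state would be early holds: this is an early transition state.

What does the approach cost each molecule? For the energies I fix the convention: energies are given in free energy (harmonic, 1 atm) at ωB97M-V/def2-TZVP//B3LYP-D3(BJ)/def2-SVP in the gas phase, unless something else is named, and a barrier is counted from the separated molecules. The split of the electronic barrier comes next: the 18.4 kcal/mol of electronic energy to distort partner A, the 11.8 kcal/mol of electronic energy to distort partner B and the electronic interaction energy of -19.0 kcal/mol between them add up to the barrier of 11.2 kcal/mol in electronic energy above the separated molecules at B3LYP-D3(BJ)/def2-SVP in the gas phase.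

That leaves the height in free energy. The computed path has a barrier in free energy (harmonic, 1 atm) above the separated molecules at ωB97M-V/def2-TZVP//B3LYP-D3(BJ)/def2-SVP in the gas phase that comes to 32.9 kcal/mol. The blind forecast of 27.0 kcal/mol for the barrier in free energy (harmonic, 1 atm) above the separated molecules at ωB97M-V/def2-TZVP//B3LYP-D3(BJ)/def2-SVP in the gas phase came out 5.9 kcal/mol too low.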